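What changes, atom by atom, between the two sides of this step?

Start with the drawing and with the groups at its reacting atoms: `O=c1o[cH:3][cH:1][cH:2][cH:10]1.C[N:9](C)/[CH:7]=[CH:6]/C=O>>C[N:9](C)[C@H:7]1[C@H:10]2C(=O)O[C@H:3]([CH:1]=[CH:2]2)[C@@H:6]1C=O`. As drawn, from left to right, this step is a Diels-Alder reaction of a 2-pyrone with an alkene.

The pyrone on the left, `O=c1o[cH:3][cH:1][cH:2][cH:10]1`, is a six-membered ring holding one oxygen and a carbonyl group. C10 stands next to the ring's carbonyl carbon, and C3 bears the ring oxygen. Written out with localised bonds, the ring has C3-C1 and C10-C2 as its double bonds, with the single bond C2-C1 between them. In the alkene, `C[N:9](C)/[CH:7]=[CH:6]/C=O`, C7 and C6 are joined by the double bond. C7 bears N9 with its two methyl groups, a dimethylamino group, and C6 bears a formyl group.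

Two bonds form: C10-C7 joins the carbon beside the ring carbonyl to the carbon bearing the nitrogen, and C3-C6 joins the carbon bearing the ring oxygen to the carbon bearing the formyl group. As drawn, no pair of atoms loses its bond altogether. C3-C1 drops to a single bond, C10-C2 drops to a single bond, and C7-C6 drops to a single bond. C2-C1 rises to a double bond.

The right side, `C[N:9](C)[C@H:7]1[C@H:10]2C(=O)O[C@H:3]([CH:1]=[CH:2]2)[C@@H:6]1C=O`, is one molecule: a six-membered carbon ring with a two-atom ester bridge across it, made of the pyrone's carbonyl carbon and its ring oxygen.

Geometries, harmonic frequencies and energies are all computed at B3LYP-D3(BJ)/def2-SVP in the gas phase; for both reaction energies the reactant side's energy is taken off the product side's: a difference between the separate, relaxed molecules of the two sides; throughout this class two molecules become one; each species counts as an ideal gas at 1 atm, 298.15 K. This step's reaction energy is -8.0 kcal/mol in electronic energy and 10.6 kcal/mol in free energy: a correction of +18.6 kcal/mol. +16.1 kcal/mol is the entropy term by itself: two freely moving molecules have become one, which trades translation and rotation for vibration; beside the entropy term stands +2.5 kcal/mol of zero-point energy and thermal enthalpy. Over 22,021 computed steps of every class in which two molecules become one (up to 28 non-hydrogen atoms), the middle one of the corrections is +18.1 kcal/mol; four in five stay between +16.1 kcal/mol and +19.7 kcal/mol; a step of an unknown class can go by this: add 18.1 kcal/mol to its electronic reaction energy, give or take 2.0 kcal/mol. The margin is too narrow for some kinds of joining, though, whose correction is only about 15 kcal/mol. In this class by itself 317 steps are counted: a median correction of +18.8 kcal/mol, with four in five from +18.1 kcal/mol to +19.5 kcal/mol; the step told here stands inside that range. Knowing the class sharpens the estimate: add 18.8 kcal/mol to the electronic reaction energy of a further step to reach the one in free energy, margin 0.7 kcal/mol (how far that range reaches from its median); the margins told here describe the correction's spread, not the reaction energy's accuracy. For this step the coarser estimate is 10.1 kcal/mol, the computed value 10.6 kcal/mol: 0.5 kcal/mol away, inside the coarser rule's margin of 2.0 kcal/mol. With the class's median instead, -8.0 kcal/mol plus 18.8 kcal/mol makes 10.8 kcal/mol, 0.2 kcal/mol away from the computed 10.6 kcal/mol, inside the class's margin of 0.7 kcal/mol; of the two the class's rule lands nearer. For steps much like this one the more reliable ωB97M-V/def2-TZVP puts the electronic reaction energy about 6 kcal/mol lower than B3LYP-D3(BJ)/def2-SVP does, which would make it about -14 kcal/mol for this step.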